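`C1CC[CH2:3][C@@:7](C2OCCO2)([N+:5](=[O:9])[O-:2])C1`

The reactant holds a six-membered carbon ring and a five-membered ring with two oxygens. C7, a ring carbon, carries the nitro group through N5. It also carries the second ring, attached through the carbon that stands between that ring's two oxygens. Next to C7 lies C3, a ring methylene carbon that bears H3. O2 is one of the two nitro oxygens.

What has to change? The drawing answers that: `C1CC[CH2:3][C@@:7](C2OCCO2)([N+:5](=[O:9])[O-:2])C1>>[O:9]=[N:5][OH:2].C1CC[CH:3]=[C:7](C2OCCO2)C1`.

The step drawn here, read from left to right, is a five-centre loss of nitrous acid from a nitroalkane.

The H3-C3 bond breaks, the H3-O2 bond forms and the C7-N5 bond breaks, while C3-C7 rises to a double bond. That much is plain from the structures. They leave the energy open. How high is the saddle point of this step? And when somebody quotes its barrier, what exactly has to be known before the figure means anything? Which kind of energy is it, and from which zero is it counted?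

Here the level is ωB97M-V/def2-TZVP//B3LYP-D3(BJ)/def2-SVP in the gas phase, energies are told in electronic energy and a barrier is measured from the reactant at its lowest located minimum, save where something else is named. In the calculation, the saddle point stands at a 47.3 kcal/mol barrier above the reactant at its lowest located minimum, in electronic energy at ωB97M-V/def2-TZVP//B3LYP-D3(BJ)/def2-SVP in the gas phase.

A sceptic asks next what happens once the nuclei are allowed to vibrate. Counting the vibrational ground state brings a 42.1 kcal/mol barrier above the reactant at its lowest located minimum, in electronic energy with zero-point energy at ωB97M-V/def2-TZVP//B3LYP-D3(BJ)/def2-SVP in the gas phase. What of the thermal terms? The enthalpy comes out as a 42.4 kcal/mol barrier above the reactant at its lowest located minimum, in enthalpy at ωB97M-V/def2-TZVP//B3LYP-D3(BJ)/def2-SVP in the gas phase. Next comes the free energy, with a 41.8 kcal/mol barrier above the reactant at its lowest located minimum, in free energy (harmonic, 1 atm) at ωB97M-V/def2-TZVP//B3LYP-D3(BJ)/def2-SVP in the gas phase.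

That figure treats every vibration as harmonic, and the soft ones deserve a second look. In the treatment of low modes after Grimme, the entropy of each vibration lies between that of a harmonic oscillator and that of a free rotor, the softer vibrations lying closer to the rotor, while zero-point energy and enthalpy stay harmonic. This treatment brings a 41.7 kcal/mol barrier above the reactant at its lowest located minimum, in free energy (low modes after Grimme, 1 atm) at ωB97M-V/def2-TZVP//B3LYP-D3(BJ)/def2-SVP in the gas phase.

Does the standard state count for anything here? The harmonic treatment then reads a 41.8 kcal/mol barrier above the reactant at its lowest located minimum, in free energy (harmonic, 1 M) at ωB97M-V/def2-TZVP//B3LYP-D3(BJ)/def2-SVP in the gas phase. The treatment of low modes reads a 41.7 kcal/mol barrier above the reactant at its lowest located minimum, in free energy (low modes after Grimme, 1 M) at ωB97M-V/def2-TZVP//B3LYP-D3(BJ)/def2-SVP in the gas phase.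

There remains the zero. The minimum at the reactant end of the path is a starting point of its own. Counting from it brings a 46.9 kcal/mol barrier above the minimum at the reactant end of the path, in electronic energy at ωB97M-V/def2-TZVP//B3LYP-D3(BJ)/def2-SVP in the gas phase.

Where does the step lead? The calculation gives a reaction energy that comes to 12.2 kcal/mol between the minima at the two ends of the path, in electronic energy at B3LYP-D3(BJ)/def2-SVP in the gas phase. The step also shows a reaction energy that comes to 10.3 kcal/mol between the minima at the two ends of the path, in electronic energy at ωB97M-V/def2-TZVP//B3LYP-D3(BJ)/def2-SVP in the gas phase.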